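`Clc1ccccc1-[c:10]1[n:7][n:5][cH:9][n:11][n:4]1.CO[C:6]#[CH:8]>>CO[C:6]1=[CH:8][C@H:9]2[N:5]=[N:7][C@:10]1(c1ccccc1Cl)[N:4]=[N:11]2`

`Clc1ccccc1-[c:10]1[n:7][n:5][cH:9][n:11][n:4]1.C[C:6]#[CH:8]>>C[C:6]1=[CH:8][C@@H:9]2[N:5]=[N:7][C@@:10]1(c1ccccc1Cl)[N:4]=[N:11]2`

Read from left to right, both reactions drawn here are of one class: each is a Diels-Alder reaction of an azine with an alkyne.

The single change between the two structures lies on C6, one end of the alkyne: the methoxy member carries a methoxy group there, joined through its oxygen, and the methyl member carries a methyl group. The other end, C8, bears a hydrogen in each member. The partner is one molecule in both reactions: a tetrazine, a six-membered ring of four nitrogen atoms and two carbon atoms. In that ring C9 bears a hydrogen and C10, across the ring from it, bears an ortho-chlorophenyl group. C10 is bonded to N4 and N7, and C9 to N5 and N11.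

In both members two bonds form, C10-C6 and C9-C8, and none is drawn as broken. C6-C8 changes from a triple bond to a double bond. Within the former tetrazine, C10-N4, C10-N7, N5-C9 and N11-C9 are each drawn as single bonds in the product, and N4-N11 and N7-N5 each rise to a double bond. The varied group sits directly on a reacting atom: C6 gains the bond to C10. Each product is a bicycle, in which the bridgehead atoms C9 and C10 are linked by three bridges of two atoms each: N5 and N7, N11 and N4, C8 and C6. The chlorophenyl group stands on the bridgehead C10, and the varied group on the carbon bridge, at C6.

One set of geometries, from B3LYP-D3(BJ)/def2-SVP, serves both kinds of energy, and the harmonic frequencies come from there too; both members' barriers are counted from the separated molecules; the level and the medium stay the same throughout: B3LYP-D3(BJ)/def2-SVP, in the gas phase; no lower barrier is named where the two lie within 1.0 kcal/mol; to get the zero-point-corrected energy, the harmonic vibrations' zero-point energy is added to the electronic energy.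

In electronic energy the calculation gives 7.5 kcal/mol for the methoxy member and 10.6 kcal/mol for the methyl member: the methoxy member has the lower barrier, by 3.1 kcal/mol.

In the zero-point-corrected energy one finds a barrier of 8.6 kcal/mol for the methoxy member and of 11.9 kcal/mol for the methyl member: the methoxy member has the lower barrier, by 3.3 kcal/mol.

From electronic energy to the zero-point-corrected energy the methoxy member's barrier moves by +1.1 kcal/mol and the methyl member's by +1.3 kcal/mol: the gap (the methyl member's barrier less the methoxy member's) goes from +3.1 kcal/mol to +3.3 kcal/mol and so moves by 0.2 kcal/mol.

Taking the counted pairs of the class together, 150 pairs of 119 reactions, a gap moves by 0.2 kcal/mol in the median where a barrier moves by 1.2 kcal/mol (sizes alone), and by 0.3 kcal/mol or less in eight pairs of ten; 74 of the pairs have a gap that is called in electronic energy: in the zero-point-corrected energy the order is kept in 73 of these, turned round in none and too close to call in 1; the class's count takes in this pair too.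

As for a further pair of this class, the gap in electronic energy carries over to the zero-point-corrected energy as it is, within 0.3 kcal/mol in eight cases of ten; a single barrier is another matter: its median move, 1.2 kcal/mol, is at least twice the gap's, 0.2 kcal/mol; these numbers are on the change of the kind of energy alone, not on how true the harmonic treatment is.

Here the gap moves by 0.2 kcal/mol, which is within the allowance of 0.3 kcal/mol; the order of the two holds, with the methoxy member the lower in electronic energy as in the zero-point-corrected energy.

How often such an estimate holds was counted on some computed cases of the class; for further cases it may hold less often.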